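Which bonds change between which labelled atoms in the reaction `CC[C:7](=[O:1])/[C:6](C(F)(F)F)=[C:4](/C)[O:3][SiH:9](C)C>>CC/[C:7]([O:1][SiH:9](C)C)=[C:6](\C(F)(F)F)[C:4](C)=[O:3]`, and what barrier does the calculation give for this step?

The silicon atom Si9 bears one hydrogen and two methyl groups, and in the reactant it is bonded to O3. O3 stands on C4, which also carries a methyl group and is joined by a double bond to C6. C6 bears a trifluoromethyl group and is bonded to C7, a carbonyl carbon that holds O1 as its double-bonded oxygen and carries an ethyl group. As drawn, from left to right, this step is a 1,5-shift of a silyl group between the two oxygens of a silyl enol ether of a 1,3-dicarbonyl compound.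

The reacting chain runs O1, C7, C6, C4, O3, with Si9 bonded to O3 at one end of it. O3 has two single bonds, to C4 and to Si9, while O1 has its one double bond to C7. Each side of the reaction has one carbon-carbon double bond, one carbon-oxygen double bond and one silicon-oxygen bond, and they stand at different places in the chain. At silicon, O1-Si9 forms and O3-Si9 breaks. All four bonds of the chain change their order: C7-C6 rises to a double bond, C4-O3 rises to a double bond, O1-C7 drops to a single bond, and C6-C4 drops to a single bond. New in `CC/[C:7]([O:1][SiH:9](C)C)=[C:6](/[C:4](C)=[O:3])C(F)(F)F` are the silyl group on O1, the carbonyl group at C4 and the double bond C7-C6. C7 keeps its ethyl group, C4 its methyl group and C6 its trifluoromethyl group.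

Both barriers are electronic energies in the gas phase, counted from the reactant at its lowest located minimum, on geometries from B3LYP-D3(BJ)/def2-SVP. +0.4 kcal/mol: by so much this step's barrier moves from B3LYP-D3(BJ)/def2-SVP, 5.4 kcal/mol, to B3LYP-D3(BJ)/def2-TZVP, 5.8 kcal/mol. Its class, 49 steps computed alike, has a median of +0.8 kcal/mol for that change, with eight of ten from +0.2 kcal/mol to +1.5 kcal/mol: this step lies inside that span. A next step of this class computed alike: its barrier at B3LYP-D3(BJ)/def2-SVP plus the class's median, give or take 0.7 kcal/mol, is what to expect at B3LYP-D3(BJ)/def2-TZVP: it held in eight of ten or more of these steps. This step's own sum, 6.2 kcal/mol, misses its barrier at B3LYP-D3(BJ)/def2-TZVP by 0.4 kcal/mol: within the allowance.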